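What can be read off the drawing before any energy is asked for? The reactant `C1C/[C:6](=[N:9]/[H])[O:8][CH2:5]C1` is a ring of six atoms as drawn, holding the oxygen O8 between two carbons. On one side stands C6, which carries an exocyclic double bond to N9, and N9 bears the hydrogen H9. On the other side stands C5, a ring methylene carbon that bears H5. The products are `[H][H]` and the open chain `N#CCCCC=O`, with an aldehyde group at one end and a cyano group at the other.

Which bonds have to change to get there? H9-H5 forms. C5-H5 breaks, C6-O8 breaks and N9-H9 breaks. C5-O8 rises to a double bond, and N9-C6 goes from a double to a triple bond in the drawing. The reacting atoms H5, C5, O8, C6, N9 and H9 make a ring of six atoms at the transition state.

What would one expect from this alone? The forecaster reasoned that the electrons shift around one closed cycle, so the path should run through a single transition state with no intermediate. The forecaster thought that joining the two hydrogens would be the demanding part, since the new bond is short and its two donor atoms were pictured as standing apart. It reasoned that eliminations of molecular hydrogen in one motion should cost more than ordinary fragmentations of this type, even with stable products. On the sequence, the forecaster argued that the hydrogen transfer should go ahead of the ring opening, since the ring bond would get its driving force only once the nitrogen lone pair became free. The transition state was expected to sit midway.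

What must be fixed before any number can be taken in? Two conventions. For the energies, what follows is electronic energy at B3LYP-D3(BJ)/def2-SVP in the gas phase wherever nothing else is named, with each barrier counted from the minimum at the reactant end of the path. For the bonds, charges are IAO charges and bond orders are Wiberg bond orders in the IAO basis.

Where do the four bonds stand at the start of the stretch, and what has been paid there? In the calculation, at 2% of the stretch of the path in which the bonds change the electronic energy at B3LYP-D3(BJ)/def2-SVP in the gas phase is 27.5 kcal/mol above the minimum at the reactant end of the path, with H9-H5 at 2.06 Å (bond order 0.00), C5-H5 at 1.11 Å (0.94), C6-O8 at 1.60 Å (0.82), N9-H9 at 1.03 Å (0.89).

The next thing to look at is the gap between the two hydrogens and the length of the ring bond further on. The computed path shows that at 49% of that stretch the energy is 77.1 kcal/mol, with H9-H5 at 1.27 Å (bond order 0.13), C5-H5 at 1.31 Å (0.72), C6-O8 at 1.99 Å (0.44), N9-H9 at 1.13 Å (0.70).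

Where along this stretch is the top? The answer is that the transition state lies at 57% of the stretch of the path in which the bonds change. On its position, the blind forecast that the transition state would be central holds: judged by how far the bond changes have come, the transition state is central.

How high is that top? The path's own level yields an 83.8 kcal/mol barrier in electronic energy above the minimum at the reactant end of the path at B3LYP-D3(BJ)/def2-SVP in the gas phase. A single-point energy on the same geometry gives an 88.5 kcal/mol barrier in electronic energy above the minimum at the reactant end of the path at ωB97M-V/def2-TZVP//B3LYP-D3(BJ)/def2-SVP in the gas phase. The blind forecast of 55.0 kcal/mol for the barrier in electronic energy above the minimum at the reactant end of the path at B3LYP-D3(BJ)/def2-SVP in the gas phase came out 28.8 kcal/mol too low.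

Is there a pause anywhere on the way? As to the shape of the path, the blind forecast that the path would run in one stage holds: along the path the bonds change in one stage.

What can be said on how the two bonds to hydrogen move? The bond orders show that along the path C5-H5 and N9-H9 change together. Regarding the sequence of N-H cleavage and ring opening, the blind forecast that N9-H9 would change before C6-O8 along the path has the numbers leaning against it: they put C6-O8 ahead, though not by enough on every measure for a firm call.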